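I start from the drawing: `C[C:6](=O)[O:2][N-:5][C:9](=[O:4])[CH:1]1CCC1>>C[C:6](=O)[O-:2].C1C[CH:1]([N:5]=[C:9]=[O:4])C1`. The forecaster reasoned that a nitrogen already carrying a negative charge should have its bond to oxygen primed to break. It reasoned that the departing charge should spread over both oxygens of the acetate.

As drawn, from left to right, this step is a Lossen rearrangement of an O-acyl hydroxamate anion to an isocyanate and a carboxylate ion.

I read the structures before going on. C1 is a ring carbon of a cyclobutane, and it is bonded to the carbonyl carbon C9. N5 carries the negative charge. N5 is bonded to C9 and to O2, and O2 carries the acetyl group. Three drawn bonds are in play. C1-N5 forms. C1-C9 breaks. N5-O2 breaks. C9-N5 rises to a double bond. I commit to that reading.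

Back to the forecast. The forecaster pictured C1 moving with its electron pair from C9 to N5. The forecaster judged that a secondary ring carbon should support positive character on the migrating atom. It reasoned that this should lower the barrier a little. Acetate was thought to be a middling leaving group that would keep the barrier from being very small. The forecaster concluded with one firm figure for the barrier.

The forecaster expected N5-O2 to be stretched but unbroken at the transition state. It reasoned that the departure of acetate and the arrival of C1 should be coupled. C1-N5 should still be long, since C1 would sit bridging C9 and N5. The forecaster expected a central transition state, since bond breaking and bond making should both be partly advanced and the step should release much energy.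

Now the calculation, one bond at a time. I begin with the bond to the leaving oxygen. The optimised reactant has an N5-O2 distance of 1.46 Å at the reactant end of the path. The transition state has an N5-O2 distance of 2.21 Å at the transition state. The forecast of 1.85 Å for N5-O2 was 0.36 Å too short.

Next, the new bond. The product end gives a C1-N5 distance of 1.43 Å at the product end of the path. The transition state has a C1-N5 distance of 2.06 Å at the transition state. The forecast of 2.05 Å for C1-N5 was 0.01 Å too short, which counts as a hit.

There remains the bond that C1 gives up. I note a C1-C9 distance of 1.52 Å at the reactant end of the path. Then I note a C1-C9 distance of 1.72 Å at the transition state.

Distances are settled, so I move to bonding. The charges are IAO charges and the bond orders are of Wiberg's kind, in the IAO basis, at B3LYP-D3(BJ)/ma-def2-SVP (with p functions on hydrogen). For the two bonds that break, the computed structure has a bond order of 0.22 for N5-O2 at the transition state and a bond order of 0.58 for C1-C9. The bond that forms has a bond order of 0.27 for C1-N5. Around the carbon of the new cumulene I find a bond order of 1.75 for C9-N5 and a bond order of 1.58 for C9-O4.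

Now the atoms at the ends of the broken nitrogen-oxygen bond. The oxygen starts as O2 with a charge of -0.29 e at the reactant end of the path and then appears as O2 with a charge of -0.60 e at the transition state. The nitrogen starts as N5 with a charge of -0.41 e at the reactant end of the path and then appears as N5 with a charge of -0.30 e at the transition state.

How far has each bond come? N5-O2 has covered 76% of the way to its product bond order, and C1-C9 has covered 40% of the way to its product bond order. For the new bond, C1-N5 has covered 27% of the way to its product bond order. On average the three forming and breaking bonds stand at 47% of their change in bond order. The three bonds come with a synchronicity of 0.70 at the transition state. On the place of the transition state along the path: the blind forecast that the transition state would be central holds: this is a central transition state. The path runs in one stage. As for the sequence, along the path N5-O2 changes before C1-N5, and along the path N5-O2 changes before C1-C9.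

One question is left: how high is the climb? I fix the convention for the energies. The level is ωB97M-V/def2-TZVP//B3LYP-D3(BJ)/ma-def2-SVP (with p functions on hydrogen) in a conductor-like polarizable continuum model of water and the energies are given in electronic energy with zero-point energy, unless something else is named; a barrier is counted from the minimum at the reactant end of the path; the geometries were optimised in that medium too. For the whole step I note a reaction energy of -31.6 kcal/mol in electronic energy with zero-point energy between the minima at the two ends of the path at ωB97M-V/def2-TZVP//B3LYP-D3(BJ)/ma-def2-SVP (with p functions on hydrogen) in a conductor-like polarizable continuum model of water. The climb comes out as a 26.1 kcal/mol barrier in electronic energy with zero-point energy above the minimum at the reactant end of the path at ωB97M-V/def2-TZVP//B3LYP-D3(BJ)/ma-def2-SVP (with p functions on hydrogen) in a conductor-like polarizable continuum model of water. The blind forecast of 22.0 kcal/mol for the barrier in electronic energy with zero-point energy above the minimum at the reactant end of the path at ωB97M-V/def2-TZVP//B3LYP-D3(BJ)/ma-def2-SVP (with p functions on hydrogen) in a conductor-like polarizable continuum model of water was 4.1 kcal/mol too low.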